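The diene `Cl[C:3]1=[CH:5]C[CH:1]=[CH:9]1` is a five-membered carbon ring whose conjugated carbons run C5, C3, C9, C1, with a saturated methylene carbon joining C5 and C1. Chlorine sits on C3, next to the terminus C5. The partner `[O:7]=[CH:8]C(F)(F)F` is an aldehyde whose carbonyl carbon C8 carries a trifluoromethyl group. In the step C5-C8 forms and C1-O7 forms. C3-C9 rises to a double bond, while C5-C3, C9-C1 and C8-O7 each drop to a single bond. The product `FC(F)(F)[C@H]1O[C@H]2C=C(Cl)[C@@H]1C2` is a bridged bicyclic ether, reached through an endo arrangement in which the reacting atoms form a ring of six.

The forecaster reasoned that a ring-locked diene should enter a cycloaddition easily. It reasoned that the trifluoromethyl group would draw electron density from the carbonyl and so bring the barrier down. The forecaster thought that carbonyl partners would nevertheless be somewhat reluctant beside activated alkenes. For the reaction energy, the forecaster argued that giving up a strong carbonyl double bond should leave the step downhill to a moderate degree.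

A convention is needed at this point: energies are given in electronic energy at ωB97M-V/def2-TZVP//B3LYP-D3(BJ)/def2-SVP in the gas phase, unless something else is named, and a barrier is counted from the separated molecules. The saddle point then lies at a 10.9 kcal/mol barrier in electronic energy above the separated molecules at ωB97M-V/def2-TZVP//B3LYP-D3(BJ)/def2-SVP in the gas phase. On the height of that climb, the blind forecast of 15.0 kcal/mol for the barrier in electronic energy above the separated molecules at ωB97M-V/def2-TZVP//B3LYP-D3(BJ)/def2-SVP in the gas phase was 4.1 kcal/mol too high. The product side closes with a reaction energy in electronic energy between the separate, relaxed molecules of the two sides at ωB97M-V/def2-TZVP//B3LYP-D3(BJ)/def2-SVP in the gas phase that comes to -19.9 kcal/mol. The blind forecast of -18.0 kcal/mol for the reaction energy in electronic energy between the separate, relaxed molecules of the two sides at ωB97M-V/def2-TZVP//B3LYP-D3(BJ)/def2-SVP in the gas phase was 1.9 kcal/mol too high, which counts as a hit.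

The same saddle point can be quoted in other kinds of energy. Zero-point energy is the vibrational energy that a molecule keeps even in its lowest vibrational state. With it included, the calculation gives a 13.1 kcal/mol barrier in electronic energy with zero-point energy above the separated molecules at ωB97M-V/def2-TZVP//B3LYP-D3(BJ)/def2-SVP in the gas phase. The enthalpy version is a 12.2 kcal/mol barrier in enthalpy above the separated molecules at ωB97M-V/def2-TZVP//B3LYP-D3(BJ)/def2-SVP in the gas phase. The step to free energy is of another size, and going from electronic energy to free energy (harmonic, 1 atm) at B3LYP-D3(BJ)/def2-SVP in the gas phase raises the barrier, counted from the separated molecules, by 16.2 kcal/mol. The resulting value is a 27.1 kcal/mol barrier in free energy (harmonic, 1 atm) above the separated molecules at ωB97M-V/def2-TZVP//B3LYP-D3(BJ)/def2-SVP in the gas phase. Treating the low modes after Grimme yields a 27.4 kcal/mol barrier in free energy (low modes after Grimme, 1 atm) above the separated molecules at ωB97M-V/def2-TZVP//B3LYP-D3(BJ)/def2-SVP in the gas phase. Changing the standard state in that treatment leads to a 25.5 kcal/mol barrier in free energy (low modes after Grimme, 1 M) above the separated molecules at ωB97M-V/def2-TZVP//B3LYP-D3(BJ)/def2-SVP in the gas phase.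

There remains the starting point of the count. The two partners form a complex on the way to the saddle point, and from it the computed climb is a 15.4 kcal/mol barrier in electronic energy above the complex of the two partners at ωB97M-V/def2-TZVP//B3LYP-D3(BJ)/def2-SVP in the gas phase. In free energy the same zero gives an 18.4 kcal/mol barrier in free energy (low modes after Grimme, 1 atm) above the complex of the two partners at ωB97M-V/def2-TZVP//B3LYP-D3(BJ)/def2-SVP in the gas phase.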